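Let us begin with what you can read off the drawing: `COC(=O)CC1(CC(=O)OC)C[C:5](=[O+:9][O-:1])C1>>COC(=O)CC1(CC(=O)OC)C[C:5]2(C1)[O:9][O:1]2`. What sits on and next to the reacting atoms? The reactant has a four-membered carbon ring. C5 is a member of that ring, flanked by two methylene groups. O9 is bonded to C5 and carries the formal plus charge, and O1 is the terminal oxygen with the formal minus charge. Across the ring from C5 stands a quaternary carbon with two arms, each a methylene group that ends in a methyl ester group.

As drawn, from left to right, this step is a closure of a carbonyl oxide to a dioxirane.

Which bonds change in the drawing? C5-O1 forms. C5-O9 drops to a single bond. The product holds a three-membered ring of one carbon and two oxygens.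

How high is the barrier of this step? And when you say "the barrier", which number do you mean, and counted from where? Let us fix a convention: unless something else is named, an energy here is an electronic energy at ωB97M-V/def2-TZVP on geometries from B3LYP-D3(BJ)/def2-SVP in the gas phase and a barrier is counted from the reactant at its lowest located minimum. The step has a 17.1 kcal/mol barrier above the reactant at its lowest located minimum, in electronic energy at ωB97M-V/def2-TZVP//B3LYP-D3(BJ)/def2-SVP in the gas phase.

What happens when you leave the bare electronic energy? Zero-point energy is the vibrational energy that a molecule keeps even in its lowest vibrational state. With that term included, the step has a 16.2 kcal/mol barrier above the reactant at its lowest located minimum, in electronic energy with zero-point energy at ωB97M-V/def2-TZVP//B3LYP-D3(BJ)/def2-SVP in the gas phase. The barrier, counted from the reactant at its lowest located minimum, moves by 0.9 kcal/mol when electronic energy with zero-point energy takes the place of electronic energy at B3LYP-D3(BJ)/def2-SVP in the gas phase: the two values count as about the same.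

Enthalpy comes next, and the calculation finds a 15.9 kcal/mol barrier above the reactant at its lowest located minimum, in enthalpy at ωB97M-V/def2-TZVP//B3LYP-D3(BJ)/def2-SVP in the gas phase. The barrier, counted from the reactant at its lowest located minimum, falls by 1.2 kcal/mol when enthalpy takes the place of electronic energy at B3LYP-D3(BJ)/def2-SVP in the gas phase.

And free energy? The step has a 17.0 kcal/mol barrier above the reactant at its lowest located minimum, in free energy (harmonic, 1 atm) at ωB97M-V/def2-TZVP//B3LYP-D3(BJ)/def2-SVP in the gas phase. What of the low modes? Their treatment brings a 16.7 kcal/mol barrier above the reactant at its lowest located minimum, in free energy (low modes after Grimme, 1 atm) at ωB97M-V/def2-TZVP//B3LYP-D3(BJ)/def2-SVP in the gas phase.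

Last comes the standard state. Change it, and the step has a 17.0 kcal/mol barrier above the reactant at its lowest located minimum, in free energy (harmonic, 1 M) at ωB97M-V/def2-TZVP//B3LYP-D3(BJ)/def2-SVP in the gas phase. Its companion with the low modes is a 16.7 kcal/mol barrier above the reactant at its lowest located minimum, in free energy (low modes after Grimme, 1 M) at ωB97M-V/def2-TZVP//B3LYP-D3(BJ)/def2-SVP in the gas phase.

From where is all this counted? Up to here the zero has been the reactant in its best form. The path has its own end as a second starting point, and from there the step has a 17.1 kcal/mol barrier above the minimum at the reactant end of the path, in electronic energy at ωB97M-V/def2-TZVP//B3LYP-D3(BJ)/def2-SVP in the gas phase.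

Where does the step lead? It has a reaction energy that comes to -25.0 kcal/mol between the minima at the two ends of the path, in electronic energy at ωB97M-V/def2-TZVP//B3LYP-D3(BJ)/def2-SVP in the gas phase. It also has a reaction energy that comes to -21.2 kcal/mol between the minima at the two ends of the path, in electronic energy at B3LYP-D3(BJ)/def2-SVP in the gas phase.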